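Let us put the step on the board, `[H]/[N:1]=[CH:6]/C[CH:2](O)[CH2:4][NH2:8]>>O[CH:2]1C[CH:6]1[NH2:1].[NH:8]=[CH2:4]`, and begin where the forecaster began. The forecaster pictured six reacting atoms closing a ring at the transition state. In the forecaster's view the hydrogen would go from the amine nitrogen to the imine nitrogen, and it reasoned that the imine carbon would reach over to the carbinol carbon.

We can read the bare bookkeeping off the drawing ourselves. The reactant is the open chain `[H]/[N:1]=[CH:6]/C[CH:2](O)[CH2:4][NH2:8]`. C2-C6 forms and N1-H8 forms. C2-C4 breaks and N8-H8 breaks. C4-N8 rises to a double bond, and C6-N1 drops to a single bond. On the product side we have two molecules, `NC1CC1O` and `C=N`, and the ring in the former has three carbon atoms.

Now the forecaster's argument. The forecaster reasoned that the reactant was an ordinary chain whereas the product would carry a small ring. It reasoned that the energy should therefore go up from one side to the other, and that the transition state should look like the product side. The forecaster judged that joining two carbons with only one methylene between them would force an awkward shape on the ring of reacting atoms. It thought that the carbon-carbon bond to be given up was a plain single bond with no special weakening. The forecaster thought that the hydroxyl group and the amino group would each help only slightly. The forecaster concluded that the barrier should stand above those of ordinary hydrogen-transfer steps. For the geometry the forecaster expected a considerably stretched carbon-carbon bond. It reasoned that a product-like transition state should have the hydrogen closer to the accepting nitrogen than to the donating one, and that the new bond to hydrogen should be somewhat stretched beyond a normal one.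

The saddle point and the energies are the RGD1 data set's: electronic energies at B3LYP-D3/TZVP in the gas phase, each side as the set optimised it, each molecule on its own. The set assigned the saddle point to this reaction with a trained classifier and reports no path followed from it at a DFT level. Bond orders (Wiberg, IAO basis) and IAO charges are ours, at B3LYP-D3(BJ)/def2-SVP on the set's geometries.

We take the geometry before anything else, and the hydrogen comes up on the board as our opening item. The optimised saddle point has an N1-H8 distance of 1.10 Å at the transition state. On that contact, the forecast of 1.30 Å for N1-H8 was 0.20 Å too long. On the other side of the hydrogen we find an N8-H8 distance of 1.61 Å.

Next the two carbon-carbon contacts. For the bond that is given up, the saddle point shows a C2-C4 distance of 2.23 Å. The forecast of 2.15 Å for C2-C4 was 0.08 Å too short, which counts as a hit. The ring-closing contact comes with a C2-C6 distance of 2.10 Å.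

How far has each bond come in bond order? For the hydrogen pair: N1-H8 has made 71% of its change in bond order, and N8-H8 has made 74% of its change in bond order. For the carbon pair: C2-C4 has made 61% of its change in bond order, and C2-C6 has made 36% of its change in bond order. We can set the ring closure against the others: at the transition state, N1-H8 is further along than C2-C6, and at the transition state, C2-C4 is further along than C2-C6. The two bonds that only change order stand at a bond order of 1.59 for C4-N8 at the transition state and a bond order of 1.45 for C6-N1. Over the whole set, the four forming and breaking bonds have made 61% of their change in bond order on average. As for where the saddle point lies, the blind forecast that the transition state would be late holds: this is a late transition state.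

That leaves the energies. Between the two sides we have a reaction energy that comes to 38.7 kcal/mol. For the way back, the calculation gives a reverse barrier of 36.3 kcal/mol above the separate products. In the forward direction we arrive at a 75.1 kcal/mol barrier above the reactant. Set against this number, the blind forecast of 54.0 kcal/mol for the barrier was 21.1 kcal/mol too low.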